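The bonds that have to be made and those that change their order can be read from the labelled reaction `O=[C:2]=[CH:3]Br.CC(C)[CH:6]=[O:8]>>CC(C)[C@@H:6]1[C@@H:3](Br)[C:2](=O)[O:8]1`. The step drawn here, read from left to right, is a [2+2] cycloaddition of a ketene with a carbonyl compound to a beta-lactone.

The left-hand molecule, `O=[C:2]=[CH:3]Br`, is bromoketene. Its oxygen is doubly bonded to C2, C2 is doubly bonded to C3, and C3 bears one hydrogen and one bromine atom. C2 has no substituent beyond its oxygen and C3. The right-hand molecule, `CC(C)[CH:6]=[O:8]`, is isobutyraldehyde. Its carbonyl carbon, C6, bears one hydrogen and an isopropyl group and is doubly bonded to the oxygen O8, which carries no substituent. Neither molecule as drawn has a stereocentre.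

Two bonds form between the molecules. C3-C6 joins the bromine-bearing carbon of the ketene to the aldehyde carbon, and C2-O8 joins the central carbon of the ketene to the aldehyde oxygen. Two bonds of the reactants stay in place with a reduced order: C3-C2 drops to a single bond, and C6-O8 drops to a single bond. No bond is drawn as broken, and every atom of both reactants appears in the product.

The product, `CC(C)[C@@H:6]1[C@@H:3](Br)[C:2](=O)[O:8]1`, contains a new four-membered ring made up of C2, C3, C6 and O8. In this ring, C2 bears the carbonyl oxygen, C3 bears bromine and hydrogen, and C6 bears the isopropyl group and hydrogen. C3 and C6 are now stereocentres, each with its configuration specified in the drawing.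

Counted from the separated molecules: electronic energies, gas phase, geometries from B3LYP-D3(BJ)/def2-SVP throughout. This step's barrier is 14.1 kcal/mol at B3LYP-D3(BJ)/def2-SVP and 17.7 kcal/mol at ωB97M-V/def2-TZVP: it moves by +3.6 kcal/mol. Among the 357 steps of its class computed alike the median move is +4.8 kcal/mol; between +3.5 kcal/mol and +6.6 kcal/mol lie eight of ten: this step lies inside that span. For a next step of this class computed alike: add the class's median to the barrier at B3LYP-D3(BJ)/def2-SVP and allow for 1.8 kcal/mol: so near the sum came to the barrier at ωB97M-V/def2-TZVP in eight of ten or more of these steps. For this step too the sum came within the allowance: 18.9 kcal/mol, 1.2 kcal/mol from its barrier at ωB97M-V/def2-TZVP.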